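Where does the saddle point of this step lie on its path, `CC[N+:9](=[CH2:8])[O-:7].C/[N:2]=[CH:6]/CC(F)(F)F>>CC[N:9]1[CH2:8][N:2](C)[C@@H:6](CC(F)(F)F)[O:7]1`, and how does it stand among steps of its kind?

Start with the bonds that have to be made. C8-N2 forms, and O7-C6 forms. Two drawn double bonds change as well: C8-N9 drops to a single bond, and N2-C6 drops to a single bond. Nothing is cut apart as drawn. As drawn, from left to right, this step is a 1,3-dipolar cycloaddition of a nitrone to an imine.

Now take the two molecules one at a time and read the atoms off the drawing. In the nitrone, N9 stands in the middle of a chain of three atoms, with C8 on one side and O7 on the other. N9 bears the formal positive charge and O7 the formal negative charge. C8 is a methylene end: it has two hydrogens and no other group. N9 has an ethyl group as its third substituent. O7 carries no other group.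

In the imine, N2 bears a methyl group. C6 bears one hydrogen and a side chain, and that side chain is a methylene carbon with a trifluoromethyl group on it. The fluorines therefore stand on no reacting atom: the trifluoromethyl group sits one carbon away from C6.

The pairing of the ends is fixed by the labels. The methylene end C8 meets N2, the nitrogen with the methyl group, and O7 meets C6, the carbon with the side chain.

Go round the product and you find a saturated ring: N9 is bonded to C8, C8 to N2, N2 to C6, C6 to O7, and O7 back to N9. The drawn formal charges are gone. N9 keeps its ethyl group, N2 keeps its methyl group, and C8 remains a methylene unit, now between the two nitrogens. C6 keeps its hydrogen and its side chain, and the product is drawn with one defined configuration at that carbon.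

At the saddle point the reacting atoms C8, N9, O7, C6 and N2 form a ring of five atoms, and the shape is endo.

A bond's progress is the share made of its change in Wiberg bond order from end to end of the path; the energies, electronic, in the gas phase, at B3LYP-D3(BJ)/def2-SVP, count from the complex of the two partners. This step's barrier is 13.5 kcal/mol and its reaction energy -14.9 kcal/mol. The saddle point has C8-N2 at 1.96 Å (bond order 0.45) and O7-C6 at 2.12 Å (bond order 0.33). The 39 steps of its class, computed alike, have a median of 44% for how far the two forming bonds have come at the saddle point, and eight of ten lie between 39% and 47%; here it is 39% on the mean: this step lies at the lower edge of that span, within a point of its end. Cut in two at their median reaction energy, -12.6 kcal/mol, these steps part so: the more downhill half has its saddle points at a median of 43%, the other half at 46%: in this class the bonds have come less far at the saddle points of the more downhill steps; this step is of the more downhill half. Beside two other classes computed alike, from the most downhill on, each with its median reaction energy and the median of how far the bonds have come at its saddle points: a 1,3-dipolar cycloaddition of a sulfine (a thiocarbonyl oxide) to an alkyne, 524 steps: -57.1 kcal/mol, 30%; this step's class, 39 steps: -12.6 kcal/mol, 44%; a four-centre elimination of a hydrogen halide, 30 steps: +14.2 kcal/mol, 50%. On a next step of this step's class allow for 5 points to either side of the class's median: eight of ten or more of its steps lie within that; less far the more downhill that next step is. At the more reliable ωB97M-V/def2-TZVP the median reaction energy for the 1,3-dipolar cycloaddition of a sulfine to an alkyne would be about -49 kcal/mol in place of -57.1 kcal/mol.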